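Which bonds change in `FC(F)(F)c1c[n:9][c:1]([N:7]=[N+:2]=[N-:3])cn1>>FC(F)(F)c1c[n:9]2[n:3][n:2][n:7][c:1]2cn1`, and what barrier does the calculation give for this step and its class? The step drawn here, read from left to right, is an azide-tetrazole ring closure. The bond to be made is N9-N3, and the drawing shows none that has to be broken. N9 is a ring nitrogen of the reactant, a six-membered pyrazine ring with an azide group on C1, the carbon next to N9. The azide chain runs from C1 through N7 and N2 to the terminal N3, with a formal positive charge on N2 and a formal negative charge on N3. In the product N3 is bonded to N9, which closes a five-membered ring of C1, N7, N2, N3 and N9; this ring shares C1 and N9 with the six-membered ring, and the product carries no formal charges. C1-N7, a single bond in the azide, gains double-bond character in the new ring. The trifluoromethyl group stands on the ring carbon opposite C1. One level serves throughout, B3LYP-D3(BJ)/def2-SVP, and the energies are electronic; the zero of every barrier is the reactant at its lowest located minimum; the geometries are those optimised in the gas phase, and a solvent model enters by single-point energies on them. From the gas phase to a conductor-like polarizable continuum model of toluene this step's barrier goes from 22.1 kcal/mol to 21.6 kcal/mol; the shift with the change of medium is -0.5 kcal/mol. With 414 steps of this class counted, the median of the shifts is -0.6 kcal/mol, and -0.9 kcal/mol to -0.2 kcal/mol is the span of eight in ten; this step, itself counted, lies within that span. If a further step of this class is in question, the barrier in the gas phase less 0.6 kcal/mol serves as the estimate of the one in the conductor-like model of toluene, in most cases within 0.4 kcal/mol (so far does the span reach from its median); the margin is on the shift alone, not on how true the continuum model is; the margin of this class is larger than half of its median shift (0.4 kcal/mol against 0.6 kcal/mol): in eight of ten counted steps the barrier shifts the same way, by -0.9 kcal/mol at one end and -0.2 kcal/mol at the other. This step's barrier by the rule is 22.1 kcal/mol less 0.6 kcal/mol, which is 21.5 kcal/mol; the barrier computed in the conductor-like model of toluene is 21.6 kcal/mol, so that 0.1 kcal/mol lies between the two, inside the margin; without the 0.6 kcal/mol of the rule the gap is 0.5 kcal/mol.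

How often such an estimate holds was counted on some computed cases of the class; for further cases it may hold less often.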